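Student: Which bonds change when this anion breaks apart, and how high is the barrier on the way?

Tutor: Let us start at the reactant end of the path and read the structures. The reaction as drawn is `C[C:5](=O)[O:1][N-:7][C:6](=[O:4])[C:3]1(c2cccc(F)c2)CC1>>C[C:5](=O)[O-:1].Fc1cccc([C:3]2([N:7]=[C:6]=[O:4])CC2)c1`. As drawn, from left to right, this step is a Lossen rearrangement of an O-acyl hydroxamate anion to an isocyanate and a carboxylate ion. In the anion, N7 is the anionic nitrogen, and it has two neighbours, O1 and C6. O1 is bonded to C5, the carbonyl carbon of the acetyl group. C6 is a carbonyl carbon too, double-bonded to O4 and single-bonded to C3. The anion holds a three-membered carbon ring. C3 belongs to that ring and also carries the fluorophenyl ring.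

Now read the right-hand side. The acetate ion has taken O1 with it, and N7 now stands on C3. C3 has parted from C6, which stays bonded to N7 and O4. So one bond forms, C3-N7, and two break, C3-C6 and N7-O1. C6-N7 rises to a double bond.

We need two conventions to walk the path. By bond order is meant the Wiberg bond order in the IAO basis, by charge the IAO charge. Unless something else is named, barriers are counted from the minimum at the reactant end of the path and given in electronic energy, in a conductor-like polarizable continuum model of water, at B3LYP-D3(BJ)/ma-def2-SVP (with p functions on hydrogen); the geometries were optimised in that medium too.

Watch the atoms C3, N7 and O1: in the calculation, at 1% of the stretch of the path in which the bonds change, the electronic energy at B3LYP-D3(BJ)/ma-def2-SVP (with p functions on hydrogen) in a conductor-like polarizable continuum model of water is 8.3 kcal/mol above the minimum at the reactant end of the path, with C3-N7 at 2.35 Å (bond order 0.03), C3-C6 at 1.57 Å (0.88), N7-O1 at 1.62 Å (0.81).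

Where does the transition state lie? The transition state comes at 39% of the stretch of the path in which the bonds change.

How high does it stand? The climb comes out as a barrier of 25.3 kcal/mol above the minimum at the reactant end of the path, in electronic energy at B3LYP-D3(BJ)/ma-def2-SVP (with p functions on hydrogen) in a conductor-like polarizable continuum model of water. Beside it stands a barrier of 29.5 kcal/mol above the minimum at the reactant end of the path, in electronic energy at ωB97M-V/def2-TZVP//B3LYP-D3(BJ)/ma-def2-SVP (with p functions on hydrogen) in a conductor-like polarizable continuum model of water.

How far have the three bonds gone at that point? At the transition state the three forming and breaking bonds stand, on average, at 47% of their change in bond order; under 40% counts as early and over 60% as late, so it is central; the per cent of the stretch measures something else, the place on the way.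

How does N7-O1 compare with the other two bonds there? At the transition state, C3-N7 is less advanced than N7-O1, and at the transition state, C3-C6 is less advanced than N7-O1.

Do the bonds change together or one after the other? Along the path C3-N7 lags behind N7-O1, and along the path C3-C6 lags behind N7-O1. Along the path the bonds change in one stage.

And where does each bond reach the middle of its change? N7-O1 reaches half of its change at 28% of the stretch of the path in which the bonds change, C3-C6 reaches half of its change at 46% of that stretch, and C3-N7 reaches half of its change at 52% of that stretch.

Look again at C3, N7 and O1; on the computed path, at 98% of the stretch of the path in which the bonds change, the electronic energy at B3LYP-D3(BJ)/ma-def2-SVP (with p functions on hydrogen) in a conductor-like polarizable continuum model of water is 15.4 kcal/mol below the minimum at the reactant end of the path, with C3-N7 at 1.49 Å (bond order 0.88), C3-C6 at 2.14 Å (0.05), N7-O1 at 2.74 Å (0.01).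

The path goes on beyond the point at 98% of that stretch: the energy there is still 18.7 kcal/mol above the minimum at the product end of the path. The calculation gives a reaction energy that comes to -34.1 kcal/mol between the minima at the two ends of the path, in electronic energy at B3LYP-D3(BJ)/ma-def2-SVP (with p functions on hydrogen) in a conductor-like polarizable continuum model of water.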